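Bonds to make and break, with their atom labels on the drawing: `C[C:7]#[N+:9][CH2-:2].CS[C:3](C)=[CH2:5]>>CS[C@@:3]1(C)[CH2:2][N:9]=[C:7](C)[CH2:5]1`. As drawn, from left to right, this step is a 1,3-dipolar cycloaddition of a nitrile ylide to an alkene. Two bonds form, both between the two starting molecules: C7-C5 and C2-C3. C5-C3, the double bond of the alkene, drops to a single bond. No bond breaks outright in the drawing. The ylide is a chain of four heavy atoms: a methyl group on C7, C7 triple-bonded to N9, and N9 attached to the methylene carbon C2. N9 carries the formal plus charge and C2 the formal minus charge. In the alkene, C5 is the bare methylene end, and C3 bears a methyl group and a methylthio group. The product side holds one neutral molecule, a five-membered ring with one nitrogen in it. C7 and N9 are double-bonded there, and the formal charges are gone. C3 is drawn as a stereocentre with one set configuration. In this class two molecules become one; each reaction energy is the difference between the separate, relaxed molecules of the two sides: what the product side has, less what the reactant side has; everything here is at B3LYP-D3(BJ)/def2-SVP in the gas phase, the geometries and harmonic frequencies too. This step's reaction energy is -71.3 kcal/mol in electronic energy and -65.6 kcal/mol with zero-point energy: a correction of +5.7 kcal/mol. The correction is a change in zero-point energy, the energy that every vibration keeps even at absolute zero: two molecules end as one, so free motion has turned into further vibrations, and the product side holds more zero-point energy. For the 22,029 computed steps of whatever class in which two molecules become one, the largest with 28 non-hydrogen atoms, the middle one of the corrections is +4.5 kcal/mol; four in five stay between +3.4 kcal/mol and +5.6 kcal/mol; where no class is known, add 4.5 kcal/mol to the electronic reaction energy and keep a margin of 1.1 kcal/mol. That count is mostly of cycloadditions, though, and a whole class of any kind can lie outside its margin. For the 262 steps counted in this class alone the correction has a median of +6.1 kcal/mol and spans +5.6 kcal/mol to +6.6 kcal/mol in four cases of five; this step lies inside that range. The class's rule gives a further step's reaction energy with zero-point energy as its electronic reaction energy plus 6.1 kcal/mol, give or take 0.5 kcal/mol, as far as that range reaches from the median; what the margin covers is the correction's spread, not the error of a reaction energy. On this step the coarser rule gives -66.8 kcal/mol against -65.6 kcal/mol computed: 1.2 kcal/mol apart, outside the coarser rule's margin of 1.1 kcal/mol. The class's rule on this step: -71.3 kcal/mol plus 6.1 kcal/mol gives -65.2 kcal/mol, 0.4 kcal/mol from the computed -65.6 kcal/mol, inside the class's margin of 0.5 kcal/mol; on this step the class's rule is the closer of the two.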